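The bonds at stake in `CC(C)(C)S[C:5]([O:7][CH2:3][CH:1]=[CH2:4])=[S:2]>>CC(C)(C)S[C:5](=[O:7])[S:2][CH2:4][CH:1]=[CH2:3]` are S2-C4, which forms, and O7-C3, which breaks. The step drawn here, read from left to right, is a concerted [3,3] rearrangement of an O-allylic thiono compound to the S-allylic thiolo compound. The drawn structures show further changes across the arrow: C5-O7 rises to a double bond and S2-C5 drops to a single bond, while C3-C1 rises to a double bond and C1-C4 drops to a single bond. O7 carries the allyl chain through C3, with C1 in the middle and C4 as the terminal methylene. The tert-butylsulfanyl group stands on C5 and keeps its own bonds on both sides of the arrow. Several matters remain open. How long are the two bonds at the saddle point? Which has come further, and where between reactant and product does that structure lie? How high is the climb to it, and where does the step end?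

At the saddle point the reacting atoms S2, C5, O7, C3, C1 and C4 form a ring of six atoms in a boat shape, lying roughly as in the boat form of cyclohexane. The optimised structure has 2.63 Å for S2-C4 and 1.89 Å for O7-C3 at the transition state. For scale, the two ends of the path supply O7-C3 measuring 1.45 Å at the reactant end of the path and S2-C4 measuring 1.84 Å at the product end of the path.

Distances alone leave the progress of each bond open, and a measure is needed for it: by bond order is meant the Wiberg bond order in the IAO basis, by charge the IAO charge, at B3LYP-D3(BJ)/def2-SVP. In the calculation, O7-C3 has made 51% of its change in bond order at the transition state, and S2-C4 has made 29% of its change in bond order. O7-C3 is further along than S2-C4 at the transition state. The two forming and breaking bonds have made 40% of their change in bond order on average at the transition state, and this is a central transition state. Around the ring, the carbon-sulfur and carbon-oxygen bonds at C5 stand at S2-C5 with a bond order of 1.38 at the transition state and C5-O7 with a bond order of 1.41. Along the path the bonds change in one stage.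

Which of the heteroatoms takes up charge as O7-C3 stretches? The computed charges include a charge of -0.30 e on O7 at the reactant end of the path and a charge of -0.39 e on O7 at the transition state. The sulfur end of the ring has a charge of -0.19 e on S2 at the reactant end of the path and a charge of -0.18 e on S2 at the transition state.

How high, then, is the climb? The setting, unless another is named: free energy (low modes after Grimme, 1 M), ωB97M-V/def2-TZVP//B3LYP-D3(BJ)/def2-SVP, the gas phase; a barrier is measured from the minimum at the reactant end of the path. With the saddle point and the minima on both sides kept as optimised at B3LYP-D3(BJ)/def2-SVP, the barrier in free energy (low modes after Grimme, 1 M) above the minimum at the reactant end of the path in the gas phase comes to 23.3 kcal/mol at B3LYP-D3(BJ)/def2-SVP, 23.7 kcal/mol at B3LYP/6-31G(d), 27.1 kcal/mol at ωB97X-D/6-311+G(d,p), 28.2 kcal/mol at ωB97X-D/def2-TZVP and 28.1 kcal/mol at ωB97M-V/def2-TZVP. Does a continuum medium alter that climb? Going from the gas phase to the SMD (solvation model based on density) continuum model of toluene at B3LYP-D3(BJ)/def2-SVP, in electronic energy, moves the barrier, counted from the reactant at its lowest located minimum, by 0.7 kcal/mol, which counts as about the same. Going from the gas phase to the SMD (solvation model based on density) continuum model of acetonitrile at B3LYP-D3(BJ)/def2-SVP, in electronic energy, lowers the barrier, counted from the reactant at its lowest located minimum, by 1.4 kcal/mol.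

Where does the step end? The calculation closes it with a -18.0 kcal/mol reaction energy between the minima at the two ends of the path, in free energy (low modes after Grimme, 1 M) at ωB97M-V/def2-TZVP//B3LYP-D3(BJ)/def2-SVP in the gas phase.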